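For the reaction `[H]/[N:4]=[CH:9]/N.CC[CH:8]([NH2:6])[CH2:5]C>>[H]/[N:6]=[CH:8]/CC.C[CH2:5][CH:9](N)[NH2:4]`, how high is the barrier and what is the reaction energy, in the convention that comes next? The RGD1 data set gives the saddle point and the energies: electronic energies at B3LYP-D3/TZVP in the gas phase, each side as the set optimised it, each molecule on its own. Ours, on the set's geometries, are the bond orders (Wiberg, IAO basis) and the IAO charges, at B3LYP-D3(BJ)/def2-SVP. The set assigned the saddle point to this reaction with a trained classifier, and it reports no path followed from it at a DFT level.

Read the structures. The reactants are the amidine `[H]/[N:4]=[CH:9]/N` and the amine `CC[CH:8]([NH2:6])[CH2:5]C`. The products are the imine `[H]/[N:6]=[CH:8]/CC` and the diamine `C[CH2:5][CH:9](N)[NH2:4]`. An ethyl group whose methylene carbon is C5 sits on C8 in the reactant and on C9 in the product. Hence C5-C8 breaks and C9-C5 forms. The hydrogen H6 sits on N6 in the reactant and on N4 in the product. Hence H6-N6 breaks and N4-H6 forms. C8-N6 rises to a double bond, and C9-N4 drops to a single bond. The reacting atoms H6, N6, C8, C5, C9 and N4 form a ring of six at the transition state.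

How far apart are the atoms of the four forming and breaking bonds at the saddle point? The optimised structure has lengths of 2.67 Å for C9-C5 and 1.14 Å for N4-H6 and 2.43 Å for C5-C8 and 1.47 Å for H6-N6 at the transition state.

How far has each bond come in bond order? For the carbon shift, C5-C8 has made 63% of its change in bond order, and C9-C5 has made 24% of its change in bond order. For the hydrogen shift, H6-N6 has made 68% of its change in bond order, and N4-H6 has made 65% of its change in bond order. Where does that place the saddle point? In the calculation, on average the four forming and breaking bonds stand at 55% of their change in bond order, and this is a central transition state.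

How high is the saddle point? The calculation gives a barrier above the separate reactants that comes to 72.7 kcal/mol. For the two sides it finds an 8.3 kcal/mol reaction energy. The back reaction has a 64.4 kcal/mol reverse barrier above the separate products.

The answer: a barrier of 72.7 kcal/mol above the separate reactants at B3LYP-D3/TZVP; a reaction energy of 8.3 kcal/mol at B3LYP-D3/TZVP.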